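Question: for the fragmentation `C[CH:3]([CH:2]=O)[CH:7](O)[CH2:5]O>>C/[CH:3]=[CH:7]\O.O=[CH:2][CH2:5]O`, how high is the barrier at each of the levels applied to the same set of optimised structures, and what does each level give for the reaction energy?

Answer. C5-C2 forms, while C7-C5 breaks and C3-C2 breaks. C7-C3, drawn single in `C[CH:3]([CH:2]=O)[CH:7](O)[CH2:5]O`, rises to a double bond in the enol `C/[CH:3]=[CH:7]\O`. The aldehyde carbon C2 leaves C3 and ends up attached to the hydroxymethyl carbon C5, which gives `O=[CH:2][CH2:5]O`. C2, C3, C7 and C5 are the only atoms involved, and at the saddle point the reacting atoms form a ring of four atoms. Two carbon-carbon bonds are given up and one is made in the same step. How high does such a saddle point lie, and how does the answer depend on the level that evaluates it?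

The convention comes before any value: energies are given in electronic energy at B3LYP-D3(BJ)/def2-SVP in the gas phase, unless something else is named, and a barrier is counted from the minimum at the reactant end of the path. The saddle point and the minima on both sides were optimised at this level, and every other level is a single point on those structures.

At the level of the geometries the calculation finds a 78.4 kcal/mol barrier in electronic energy above the minimum at the reactant end of the path at B3LYP-D3(BJ)/def2-SVP in the gas phase. For the two fragments it finds a reaction energy in electronic energy between the minima at the two ends of the path at B3LYP-D3(BJ)/def2-SVP in the gas phase that comes to 16.9 kcal/mol.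

Next comes the same level without its dispersion term. The result is a 79.0 kcal/mol barrier in electronic energy above the minimum at the reactant end of the path at B3LYP/def2-SVP//B3LYP-D3(BJ)/def2-SVP in the gas phase. As for the shift, set against B3LYP-D3(BJ)/def2-SVP, B3LYP/def2-SVP//B3LYP-D3(BJ)/def2-SVP moves the barrier, counted from the minimum at the reactant end of the path, by 0.6 kcal/mol, which counts as about the same, both in electronic energy in the gas phase. Across the step this level has a reaction energy in electronic energy between the minima at the two ends of the path at B3LYP/def2-SVP//B3LYP-D3(BJ)/def2-SVP in the gas phase that comes to 14.5 kcal/mol.

The third level differs in both functional and basis set. Here the single points yield an 83.8 kcal/mol barrier in electronic energy above the minimum at the reactant end of the path at ωB97M-V/def2-TZVP//B3LYP-D3(BJ)/def2-SVP in the gas phase. They also yield a reaction energy in electronic energy between the minima at the two ends of the path at ωB97M-V/def2-TZVP//B3LYP-D3(BJ)/def2-SVP in the gas phase that comes to 19.5 kcal/mol. As for the barrier, set against B3LYP-D3(BJ)/def2-SVP, ωB97M-V/def2-TZVP//B3LYP-D3(BJ)/def2-SVP raises the barrier, counted from the minimum at the reactant end of the path, by 5.4 kcal/mol, both in electronic energy in the gas phase.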